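Which groups sit on or next to the reacting atoms? The reaction as drawn is `CC[C:7]([C:6](C)=[CH2:1])=[N+:3]=[N-:9]>>CC[C:7]1=[C:6](C)[CH2:1][N:9]=[N:3]1`. The step drawn here, read from left to right, is a 1,5-electrocyclisation of a vinyldiazo compound to a 3H-pyrazole.

C1 is a terminal methylene carbon, double-bonded to C6. C6 carries a methyl group and is joined to C7. C7 carries an ethyl group and the diazo unit, whose inner nitrogen N3 bears a formal positive charge and whose outer nitrogen N9 bears a formal negative one.

Which bonds change between these atoms? C1-N9 forms, joining the two ends of the chain. The product ring has five members: C1, C6, C7, N3 and N9. In the product as drawn, N3 and N9 are uncharged. C1-C6 drops to a single bond. C6-C7 rises to a double bond. C7-N3 drops to a single bond.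

Nothing was optimised in a solvent model: the gas-phase geometries are kept, and the energy in such a model is computed on them as they are; a barrier is counted from the reactant at its lowest located minimum; every barrier here is an electronic energy at B3LYP-D3(BJ)/def2-SVP.

The barrier of this step is 24.4 kcal/mol in a conductor-like polarizable continuum model of acetonitrile, 24.3 kcal/mol in the SMD (solvation model based on density) continuum model of acetonitrile; the shift with the change of model is -0.1 kcal/mol.

Looking at all 97 counted steps of this class, a median shift of -0.6 kcal/mol is found, and a span of -0.7 kcal/mol to -0.3 kcal/mol for eight of ten; this step, itself counted, lies above that span.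

With a further step of the class in view, the class's rule gives that step's barrier in the SMD model of acetonitrile as the one in the conductor-like model of acetonitrile less 0.6 kcal/mol, the margin being 0.3 kcal/mol, the span's greatest distance from the median; such a margin leaves each model's own error aside.

Taking this step as the case, 24.4 kcal/mol less 0.6 kcal/mol is 23.8 kcal/mol; the barrier computed in the SMD model of acetonitrile is 24.3 kcal/mol; the two lie 0.5 kcal/mol apart, outside the margin; had nothing been taken off, only 0.1 kcal/mol would lie between the two: this step is served better without the rule.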